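The question: how does the barrier of this step depend on the calculation, and what is to be allowed for on a next step of its kind?

In `C[C:6](C/[CH:8]=[CH:4]/N)=[C:1]=O>>C[C:6]12C[CH:8]1[CH:4](N)[C:1]2=O`, a methyl group and a methylene link sit on C6, C1 carries the oxygen, C8 bears that methylene link and one hydrogen, and C4 bears an amino group and one hydrogen. Two carbon-carbon bonds form and two carbon-carbon double bonds become single bonds: this step and the other members of its class, steps that start from one molecule, taken from a public data set and computed anew, share this pattern of bonds. The sorting looks at the changing bonds and at which of them share an atom, at nothing beyond in the molecule; the members hold up to 9 non-hydrogen atoms.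

The reactant is one open-chain molecule with two unsaturated units: a ketene, in which C6 is double-bonded to C1 and C1 to oxygen, and an enamine, in which C8 is double-bonded to C4. A single methylene carbon joins C6 to C8. C6-C8 forms across that link, and C4-C1 forms between the nitrogen-bearing carbon and the oxygen-bearing carbon. C6-C1 drops to a single bond, and C4-C8 drops to a single bond. At the saddle point C6, C8, C4 and C1 form a ring of four atoms. The product is a bicycle of five carbons: a new three-membered ring of C6, C8 and the methylene carbon shares the new C6-C8 bond with a new four-membered ring. C1 is now a ring ketone carbon, and C6 and C8 are the two bridgehead carbons, C6 with its methyl group.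

On geometries from B3LYP-D3(BJ)/def2-SVP throughout: electronic energies in the gas phase, with barriers from the minimum at the reactant end of the path. This step's barrier is 27.9 kcal/mol at B3LYP-D3(BJ)/def2-SVP and 29.3 kcal/mol at ωB97M-V/def2-TZVP: it moves by +1.4 kcal/mol. Eight of ten of the 53 steps of its class computed alike show a move between -5.1 kcal/mol and +2.6 kcal/mol, with a median of +0.1 kcal/mol: this step lies inside that span. In the median the class hardly moves, by +0.1 kcal/mol: what matters is the allowance; the barrier at ωB97M-V/def2-TZVP of a next step computed alike is estimated by its barrier at B3LYP-D3(BJ)/def2-SVP with the class's median added, give or take 5.2 kcal/mol: of the steps counted, eight of ten or more bear that out. This step's own two misses: 1.4 kcal/mol with nothing added, 1.3 kcal/mol with the median added (28.0 kcal/mol against 29.3 kcal/mol); the second is within the allowance. This step belongs to the 53 steps counted.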